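`CO/[CH:9]=[CH:4]/C#N.C[C:1](=[O:2])[O:3][OH:8]`

A methoxy group sits on C9 and a cyano group on C4 in `CO/[CH:9]=[CH:4]/C#N.C[C:1](=[O:2])[O:3][OH:8]>>CO[C@H:9]1[C@H:4](C#N)[O:8]1.C[C:1]([OH:2])=[O:3]`, and each of these two alkene carbons also carries one hydrogen. The step drawn here, read from left to right, is an epoxidation of an alkene by a peracid (the Prilezhaev reaction).

In the alkene `CO/[CH:9]=[CH:4]/C#N`, C9 and C4 are joined by the double bond, with one substituent at each end: the oxygen of the methoxy group is bonded directly to C9, and the carbon of the cyano group directly to C4. The peracid `C[C:1](=[O:2])[O:3][OH:8]` is a chain. Its carbon C1 bears a methyl group, is double-bonded to O2 and single-bonded to O3; O3 is joined to O8 by the peroxide bond, and O8 ends the chain with its hydrogen H8.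

O8 is the atom that passes to the alkene. C9-O8 forms and C4-O8 forms, and in the same step C9-C4 drops to a single bond. On the peracid side, O8-O3 breaks and O8-H8 breaks, H8-O2 forms as a new bond, C1-O2 drops to a single bond, and O3-C1 rises to a double bond.

New in `CO[C@@H:9]1[O:8][C@H:4]1C#N` is a three-membered ring made of C9, C4 and O8, in which C9 bears the methoxy group and a hydrogen, and C4 bears the cyano group and a hydrogen. The other product, `C[C:1](=[O:3])[OH:2]`, is a carboxylic acid whose C1 still bears the methyl group.

Both barriers are electronic energies in the gas phase, counted from the separated molecules, on geometries from B3LYP-D3(BJ)/def2-SVP. This step's barrier is 20.2 kcal/mol at B3LYP/def2-SVP and 16.2 kcal/mol at B3LYP-D3(BJ)/def2-SVP: it moves by -4.0 kcal/mol. Over 149 steps of the class, computed alike, that change has a median of -4.3 kcal/mol; its middle eight tenths run from -5.4 kcal/mol to -3.5 kcal/mol: this step lies inside that span. For a next step of this class computed alike: add the class's median to the barrier at B3LYP/def2-SVP and allow for 1.1 kcal/mol: so near the sum came to the barrier at B3LYP-D3(BJ)/def2-SVP in eight of ten or more of these steps. Tried on this step: 15.9 kcal/mol expected, 16.2 kcal/mol found at B3LYP-D3(BJ)/def2-SVP: off by 0.3 kcal/mol, inside the allowance.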